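Groups first, straight off the drawing: in `C[NH:3][CH2:9][C@H:1](N)[CH:5]=O` C1 is a stereocentre bearing an amino group, one hydrogen, the aldehyde carbon C5 and the methylene carbon C9, and C9 carries N3, a secondary amine nitrogen with a methyl group and one hydrogen. Whole step as drawn: `C[NH:3][CH2:9][C@H:1](N)[CH:5]=O>>N[CH:1]=[CH2:9].C[NH:3][CH:5]=O`. Sorted by what happens to the bonds, this step stands with steps that start from one molecule, from two public data sets, recomputed alike, in which likewise a carbon-nitrogen bond forms, a carbon-carbon bond breaks, a carbon-nitrogen bond breaks and a carbon-carbon single bond becomes a double bond. For the class it counts which bonds change and which of them share an atom, nothing else in the molecule; no member has more than 10 non-hydrogen atoms.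

The reactant is one open-chain amino aldehyde with its two nitrogens on neighbouring carbons. C5 carries its oxygen and one hydrogen, and the chain runs N3, C9, C1, C5, with three bonds between the amine nitrogen and the aldehyde carbon. N3-C5 is the new bond. C1-C5 breaks, C9-N3 breaks, and C1-C9 rises to a double bond. N3, C9, C1 and C5 are the reacting atoms, and at the saddle point they form a ring of four atoms. One molecule gives two: `[CH2:9]=[CH:1]N`, vinylamine, where C1 now bears the amino group, one hydrogen and the double bond to C9, a terminal methylene; and `C[NH:3][CH:5]=O`, an amide, where C5 now bears N3, the oxygen and one hydrogen. The stereocentre at C1 is gone.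

Barriers from the minimum at the reactant end of the path, in electronic energy, in the gas phase, on geometries optimised at B3LYP-D3(BJ)/def2-SVP. At B3LYP/def2-SVP this step's barrier is 56.4 kcal/mol, at B3LYP-D3(BJ)/def2-SVP 56.0 kcal/mol: a move by -0.4 kcal/mol. Over 419 steps of the class, computed alike, that change has a median of -0.5 kcal/mol; its middle eight tenths run from -1.5 kcal/mol to +0.1 kcal/mol: this step lies inside that span. A small median move, -0.5 kcal/mol: the allowance is what to mind; what carries over to a next step computed alike is the barrier at B3LYP/def2-SVP plus the class's median, with an allowance of 1.0 kcal/mol, as an estimate of the barrier at B3LYP-D3(BJ)/def2-SVP: eight of ten or more of the counted steps lay inside. With nothing added this step's barriers at B3LYP/def2-SVP and at B3LYP-D3(BJ)/def2-SVP lie 0.4 kcal/mol apart; adding the median gives 55.9 kcal/mol and leaves 0.1 kcal/mol: within the allowance. This step is itself among the 419 steps counted.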